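The question is which bonds change between which labelled atoms in `C/[C:7](=[CH:3]/[C:1](C(F)(F)F)=[O:8])[O:9][C:2](=O)c1ccc(C#N)cc1>>C[C:7](/[CH:3]=[C:1](/C(F)(F)F)[O:8][C:2](=O)c1ccc(C#N)cc1)=[O:9]`, and what barrier that step has. The bond to be made is O8-C2, and the bond to be broken is O9-C2. As drawn, from left to right, this step is a 1,5-shift of an acyl group between the two oxygens of an enol ester of a 1,3-dicarbonyl compound. In the reactant, a chain of five atoms runs O9, C7, C3, C1, O8. O9 is the ester oxygen, single-bonded to C7 and to C2. C7 carries a methyl group and is double-bonded to C3, which bears one hydrogen. C3 is single-bonded to C1. C1 carries a trifluoromethyl group and is double-bonded to O8, the ketone oxygen at the other end of the chain. C2 is the carbonyl carbon of the acyl group: besides O9 it bears its own carbonyl oxygen and a benzene ring, and that ring has a cyano group para to C2. The methyl group, the trifluoromethyl group, the benzene ring and the cyano group stay on the atoms that carry them. Each side of the reaction is a single molecule. The acyl group passes from O9 to O8 along with a change of bond order in the chain between them: C7-O9 rises to a double bond, C3-C7 drops to a single bond, C1-C3 rises to a double bond, and O8-C1 drops to a single bond. In the product, O9 is a ketone oxygen on C7, which also bears the methyl group; C3 and C1 share the new carbon-carbon double bond; and C1 bears the trifluoromethyl group and O8, now the ester oxygen attached to C2. Gas phase, electronic energies, barriers from the reactant at its lowest located minimum; the geometries come from B3LYP-D3(BJ)/def2-SVP. -2.5 kcal/mol: by so much this step's barrier moves from M06-2X/def2-TZVP, 20.1 kcal/mol, to ωB97M-V/def2-TZVP, 17.6 kcal/mol. Among the 160 steps of its class computed alike the median move is -2.1 kcal/mol; between -2.6 kcal/mol and -1.7 kcal/mol lie eight of ten: this step lies inside that span. Add the class's median to a barrier at M06-2X/def2-TZVP: in eight of ten or more of these steps the sum lay within 0.5 kcal/mol of the barrier at ωB97M-V/def2-TZVP; on a next step of the class allow for as much. For this step too the sum came within the allowance: 18.0 kcal/mol, 0.4 kcal/mol from its barrier at ωB97M-V/def2-TZVP.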